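`Cl[C:1]1=[CH:7]C[CH:6]=[CH:4]1.C[CH:8]=[O:2]`

Two bonds have to be made in this step, C6-C8 and C7-O2, and none is broken outright. The carbon partner is `Cl[C:1]1=[CH:7]C[CH:6]=[CH:4]1`, a five-membered ring whose two double bonds, C1-C7 and C6-C4, are joined through C4-C1; C1 carries the chlorine. The other partner is `C[CH:8]=[O:2]`, which offers its carbonyl carbon C8 and its oxygen O2. As drawn in the product `C[C@H:8]1[O:2][C@H:7]2C[C@@H:6]1[CH:4]=[C:1]2Cl`, C6-C4 drops to a single bond, C1-C7 drops to a single bond, C4-C1 rises to a double bond, and C8-O2 drops to a single bond. The labelled equation is `Cl[C:1]1=[CH:7]C[CH:6]=[CH:4]1.C[CH:8]=[O:2]>>C[C@@H:8]1[C@@H:6]2C[C@@H:7]([C:1](Cl)=[CH:4]2)[O:2]1`. The result is a bicyclic ether in which the methylene group of the old ring bridges C6 and C7. At the saddle point the reacting atoms form a ring of six atoms, and the arrangement located is the exo one.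

The geometries of the saddle point and of the minima on both sides were optimised once; each further level is a single point on those geometries. What does the barrier amount to at the geometry's own level, and by how much does each other level displace it? For the energies, the level is B3LYP-D3(BJ)/def2-SVP in the gas phase and the energies are given in electronic energy, unless something else is named; a barrier is counted from the separated molecules. The optimisation level itself yields a barrier of 20.5 kcal/mol in electronic energy above the separated molecules at B3LYP-D3(BJ)/def2-SVP in the gas phase, and with it comes a -8.9 kcal/mol reaction energy in electronic energy between the separate, relaxed molecules of the two sides at B3LYP-D3(BJ)/def2-SVP in the gas phase.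

The nearest relative by name leaves out the dispersion term and keeps the basis set. Here the calculation finds a barrier of 27.1 kcal/mol in electronic energy above the separated molecules at B3LYP/def2-SVP//B3LYP-D3(BJ)/def2-SVP in the gas phase. On that term specifically, at B3LYP-D3(BJ)/def2-SVP, in electronic energy, the D3(BJ) dispersion term lowers the barrier, counted from the separated molecules, by 6.6 kcal/mol.

Next in line is the same dispersion-corrected functional with the other basis set. On the same geometries the step has a barrier of 24.0 kcal/mol in electronic energy above the separated molecules at B3LYP-D3(BJ)/def2-TZVP//B3LYP-D3(BJ)/def2-SVP in the gas phase, beside a -2.9 kcal/mol reaction energy in electronic energy between the separate, relaxed molecules of the two sides at B3LYP-D3(BJ)/def2-TZVP//B3LYP-D3(BJ)/def2-SVP in the gas phase. As for the displacement, set against B3LYP-D3(BJ)/def2-SVP, B3LYP-D3(BJ)/def2-TZVP//B3LYP-D3(BJ)/def2-SVP raises the barrier, counted from the separated molecules, by 3.4 kcal/mol, both in electronic energy in the gas phase.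

The two remaining levels share a second functional. With the first of its basis sets the computed values are a barrier of 25.0 kcal/mol in electronic energy above the separated molecules at ωB97X-D/6-311+G(d,p)//B3LYP-D3(BJ)/def2-SVP in the gas phase and a -9.1 kcal/mol reaction energy in electronic energy between the separate, relaxed molecules of the two sides at ωB97X-D/6-311+G(d,p)//B3LYP-D3(BJ)/def2-SVP in the gas phase. In this case, set against B3LYP-D3(BJ)/def2-SVP, ωB97X-D/6-311+G(d,p)//B3LYP-D3(BJ)/def2-SVP raises the barrier, counted from the separated molecules, by 4.5 kcal/mol, both in electronic energy in the gas phase. With its second basis set the step shows a barrier of 26.4 kcal/mol in electronic energy above the separated molecules at ωB97X-D/def2-TZVP//B3LYP-D3(BJ)/def2-SVP in the gas phase, accompanied by a -8.3 kcal/mol reaction energy in electronic energy between the separate, relaxed molecules of the two sides at ωB97X-D/def2-TZVP//B3LYP-D3(BJ)/def2-SVP in the gas phase. For this last entry, set against B3LYP-D3(BJ)/def2-SVP, ωB97X-D/def2-TZVP//B3LYP-D3(BJ)/def2-SVP raises the barrier, counted from the separated molecules, by 5.8 kcal/mol, both in electronic energy in the gas phase.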